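The question: which bonds change in `COC(OC)[C:4]1=[CH:5][C@@H:8](C)[N:9]=[N:1][CH2:7]1>>COC(OC)[C:4](/[CH:5]=[CH:8]\C)=[CH2:7].[N:9]#[N:1]`, and how high is the barrier of this step?

The reactant `COC(OC)[C:4]1=[CH:5][C@@H:8](C)[N:9]=[N:1][CH2:7]1` is a six-membered ring of four carbons and two nitrogens. Start with the groups on and next to the reacting atoms. C4 carries the dimethoxymethyl group, a carbon with two methoxy groups and one hydrogen, and C4 is joined by a double bond to C5, which bears one hydrogen. C8 is the stereocentre of the ring: it bears a methyl group and one hydrogen, and it links C5 to N9. C7 is a methylene group between C4 and N1. N1 and N9 are joined to each other by a double bond and carry no substituent, so the nitrogen pair is flanked by C7 on one side and C8 on the other.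

Now the right-hand side. The two nitrogen atoms leave as dinitrogen, `[N:9]#[N:1]`, and the carbons stay behind as the open chain `[CH2:7]=[C:4](/[CH:5]=[CH:8]\C)C(OC)OC`. Reading the two sides against each other gives the bond changes. C8-N9 and C7-N1 break, and these are the two ring bonds that are lost. N1-N9 rises to a triple bond. In the carbon chain, C5-C4 drops to a single bond, and C8-C5 and C4-C7 rise to double bonds. So every one of the six ring bonds changes in this step. The product is a diene with C7 as its methylene end; the dimethoxymethyl group remains on C4, and the methyl group on C8 stands cis to C4 across the C8-C5 double bond. C8 is a stereocentre no longer: in the product it is a doubly bonded carbon bearing the methyl group and one hydrogen. What remains is the height of the barrier for this ring opening.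

Energies are electronic, at B3LYP-D3(BJ)/def2-SVP; the barrier is counted from the minimum at the reactant end of the path; each number in a solvent rests on single points at the gas-phase geometries and is set against the gas phase; 0.5 kcal/mol or less counts as about the same. The calculation assigns the ring opening a barrier of 12.7 kcal/mol in the gas phase. The conductor-like model raises the barrier by 2.4 kcal/mol in acetonitrile and raises it by 1.3 kcal/mol in toluene. SMD raises the barrier by 3.1 kcal/mol in acetonitrile and raises it by 1.7 kcal/mol in toluene. The two continuum models part most for acetonitrile: SMD gives a barrier 0.7 kcal/mol higher than the conductor-like model. The charges are IAO charges. The labelled atoms are the ring atoms as drawn, C4, C5, C8, N9, N1 and C7: at them C8-N9 and C7-N1 break, C8-C5 and C4-C7 rise to double bonds, N1-N9 rises to a triple bond and C5-C4 drops to a single bond. At the transition state the labelled atoms bear about as much charge, signs aside, as at the reactant end of the path. In every 100 steps computed alike whose labelled atoms bear about as much charge, signs aside, at the transition state, acetonitrile in the conductor-like model lowers the barrier in 54, raises it in 13 and leaves it about the same in 33: this step belongs to the 13 with the higher barrier; in SMD acetonitrile raises this step's barrier.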